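On seeing `C/[CH:3]=[CH:5]\N.N[C:6](=O)[CH3:9]>>C[CH:3]([CH:5](N)[C:6](N)=O)[CH3:9]`, the forecaster thought of an exchange across four centres between a carbon-carbon single bond and a carbon-carbon double bond. It reasoned that the methyl carbon C9 would have to be bonded to two carbons at once. The forecaster argued that overlap in such a four-centre array would be poor, and that a methyl group would migrate reluctantly. It reasoned that the amino group on C5 and the carbonyl at C6 would give the C6-C5 bond some push-pull assistance, which is probably mistaken, since the amino group makes C3, not C5, the nucleophilic carbon. It also reasoned that the methyl group would have to move to an electron-rich carbon, and that this mismatch would keep the step demanding. The forecaster concluded that the barrier would be very demanding. It expected C6-C5 to be still long at the transition state, and it expected C9-C6 to be already stretched. It also expected a central transition state, roughly midway along the path.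

What do the drawn structures fix? Partner A is `[CH3:9][C:6](N)=O`, which bears C6 and C9, and partner B is `C/[CH:3]=[CH:5]\N`, which bears C3 and C5. C5 carries the amino group and C3 a methyl group. C6 carries the amide nitrogen and the carbonyl oxygen, and C9 is the methyl carbon bound to it. The bonds C9-C3 and C6-C5 form, C9-C6 breaks, and C5-C3 drops to a single bond. C3, C5, C6 and C9 form a ring of four atoms at the transition state. Is there an intermediate to look for? The path runs in one stage.

What has to be known next is how far the breaking bond has stretched. The calculation starts from a C9-C6 distance of 1.52 Å at the reactant end of the path and arrives at a C9-C6 distance of 1.84 Å at the transition state. The forecast of 2.00 Å for C9-C6 came out 0.16 Å too long.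

And the forming bond between the two carbonyl-side and amine-side carbons? Set against a C6-C5 distance of 1.54 Å at the product end of the path, the optimised structure has a C6-C5 distance of 1.65 Å at the transition state. On this distance, the forecast of 2.20 Å for C6-C5 came out 0.55 Å too long. That leaves the contact that receives the methyl carbon, where the computed geometry has a C9-C3 distance of 2.24 Å beside a C9-C3 distance of 1.53 Å at the product end of the path.

Is a distance enough to say how far a bond has come? A sceptic asks for a second measure, and here the charges are IAO charges and the bond orders are of Wiberg's kind, in the IAO basis, at B3LYP-D3(BJ)/def2-SVP. The three bonds on the list show a bond order of 0.73 for C6-C5 at the transition state, a bond order of 0.60 for C9-C6 and a bond order of 0.28 for C9-C3. The drawn double bond shows a bond order of 1.10 for C5-C3. How much of the way does each of the three bonds cover? C6-C5 has covered 79% of the way to its product bond order, C9-C6 has covered 39% of the way to its product bond order and C9-C3 has covered 27% of the way to its product bond order. The three forming and breaking bonds have made 49% of their change in bond order on average. In which sequence do they move? Along the path C6-C5 changes before C9-C6, and along the path C6-C5 changes before C9-C3. As to the position of the saddle point on the path, the blind forecast that the transition state would be central holds: the saddle point is central.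

Which way does charge travel? The gap from the HOMO of partner B to the LUMO of partner A at B3LYP-D3(BJ)/def2-SVP, 6.2 eV, is smaller than the gap from the HOMO of partner A to the LUMO of partner B at B3LYP-D3(BJ)/def2-SVP, 8.0 eV. Partner B has given up 0.34 e of charge at the transition state, and partner A has taken up 0.34 e of charge at the transition state. One atom can be checked from end to saddle point: the calculation has C3 with a charge of -0.25 e at the reactant end of the path and C3 with a charge of 0.08 e at the transition state.

Only now can the price be asked for. The level is ωB97M-V/def2-TZVP//B3LYP-D3(BJ)/def2-SVP in the gas phase and the energies are given in electronic energy, unless something else is named; a barrier is counted from the complex of the two partners. What does the whole step return? The calculation gives a -15.3 kcal/mol reaction energy in electronic energy between the minima at the two ends of the path at ωB97M-V/def2-TZVP//B3LYP-D3(BJ)/def2-SVP in the gas phase. And what does it cost to bring the two partners into this shape? The 75.1 kcal/mol of electronic energy to distort partner A, the 25.3 kcal/mol of electronic energy to distort partner B and the electronic interaction energy of -18.0 kcal/mol between them add up to the barrier of 82.4 kcal/mol in electronic energy above the separated molecules at B3LYP-D3(BJ)/def2-SVP in the gas phase. One question remains: how high is the barrier itself? The computed answer is a barrier in electronic energy above the complex of the two partners at ωB97M-V/def2-TZVP//B3LYP-D3(BJ)/def2-SVP in the gas phase that comes to 89.7 kcal/mol. The blind forecast of 75.0 kcal/mol for the barrier in electronic energy above the complex of the two partners at ωB97M-V/def2-TZVP//B3LYP-D3(BJ)/def2-SVP in the gas phase came out 14.7 kcal/mol too low.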